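Question: for the ring closure `CC(=O)[N-:3][N+:4](C)=[CH2:7].COC[CH:9]=[CH2:2]>>COC[C@H:9]1[N:3](C(C)=O)[N:4](C)[CH2:7][CH2:2]1`, what did a forecast made from the structures alone say about the barrier, the two forming bonds and the position of the transition state, and what does the calculation give for each?

The forecaster could see the two reactants, the product, the list of bonds that change, and the method and medium that the answer was to refer to. It could see no energy, no length and no bond order from the calculation. To fix the names, partner A is `[CH2:7]=[N+:4](C)[N-:3]C(C)=O`, which bears N3, N4 and C7, and partner B is `[CH2:2]=[CH:9]COC`, which bears C2 and C9. As drawn, N4 carries the formal positive charge, a methyl group and the methylene end C7. N3 carries the formal negative charge and an acetyl group. In the alkene, C2 is the terminal methylene carbon, and C9 bears the methoxymethyl group. The product is a five-membered ring with two adjacent nitrogen atoms. To reach it, C7-C2 forms and N3-C9 forms. The bond C7-N4 drops to a single bond, and C2-C9 drops to a single bond as well. The path examined is the endo one.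

The forecaster reasoned that the acetyl group would spread the negative charge of N3 into its carbonyl group. It thought that this would weaken the nucleophilic character of N3, and that the barrier should be raised by it. The forecaster judged the alkene to be unactivated, with a substituent that it thought only weakly donating. From these two points it guessed its barrier. For the geometry, the forecaster pictured C7 as the electrophilic end of partner A. It assumed that the alkene would carry its bigger orbital coefficient on the unsubstituted carbon C2. The forecaster concluded that the pairing of C7 with C2 should be the leading orbital match, and that this contact should be the tighter one at the saddle point. The nitrogen-carbon contact was expected to stay wider, since the forecaster thought of N3 as delocalised and of C9 as a secondary carbon. The forecaster argued that neither end would be strongly polarised, so the difference between the two contacts should stay moderate. Both contacts were expected to stand well away from their final lengths, and from that the forecaster inferred a transition state in the central region.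

Now the calculation, beginning with the geometry. On the course of the reaction, the path runs in one stage. The optimised saddle point has C7-C2 measuring 2.18 Å at the transition state, against C7-C2 measuring 1.54 Å at the product end of the path. The blind forecast of 2.20 Å for C7-C2 at the transition state was 0.02 Å too long, which counts as a hit. The other contact comes out as N3-C9 measuring 2.34 Å, and the finished bond as N3-C9 measuring 1.48 Å at the product end of the path. For this nitrogen-carbon distance, the blind forecast of 2.52 Å for N3-C9 at the transition state was 0.18 Å too long.

The height of the saddle point is the next item, and it needs a convention: what follows is electronic energy at ωB97X-D/def2-TZVP on geometries from B3LYP-D3(BJ)/def2-SVP in the gas phase wherever nothing else is named, with each barrier counted from the separated molecules. At the level of the geometry itself the result is a barrier of 3.3 kcal/mol in electronic energy above the separated molecules at B3LYP-D3(BJ)/def2-SVP in the gas phase. That number can be split between the partners. Bending the two molecules takes 14.5 kcal/mol of electronic energy to distort partner A into its transition-state shape at B3LYP-D3(BJ)/def2-SVP in the gas phase and 8.1 kcal/mol of electronic energy to distort partner B into its transition-state shape at B3LYP-D3(BJ)/def2-SVP in the gas phase. Against this stands an electronic interaction energy of -19.4 kcal/mol between the two distorted partners at the transition state at B3LYP-D3(BJ)/def2-SVP in the gas phase. The whole ring closure comes with a reaction energy of -52.7 kcal/mol in electronic energy between the separate, relaxed molecules of the two sides at ωB97X-D/def2-TZVP//B3LYP-D3(BJ)/def2-SVP in the gas phase. With the triple-zeta basis the computed value is a barrier of 10.6 kcal/mol in electronic energy above the separated molecules at ωB97X-D/def2-TZVP//B3LYP-D3(BJ)/def2-SVP in the gas phase. As to that height, the blind forecast of 21.0 kcal/mol for the barrier in electronic energy above the separated molecules at ωB97X-D/def2-TZVP//B3LYP-D3(BJ)/def2-SVP in the gas phase was 10.4 kcal/mol too high.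

What remains is where the saddle point lies between the two ends of the path, and here the bond orders speak; charges are IAO charges and bond orders are Wiberg bond orders in the IAO basis, at B3LYP-D3(BJ)/def2-SVP. The two new contacts show a bond order of 0.37 for C7-C2 at the transition state and a bond order of 0.26 for N3-C9. The other two changing bonds show a bond order of 1.41 for C7-N4 and a bond order of 1.56 for C2-C9. Expressed as progress, on average the two forming bonds stand at 32% of their change in bond order. On the question of position, the blind forecast that the transition state would be central does not hold: the saddle point is early.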